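What does it cost to carry an aryl carbon from oxygen to sulfur in one elementary step? The step as drawn is `CC(=O)N(C)c1cc[c:9]([O:4][C:1](C)=[S:7])cc1>>CC(=O)N(C)c1cc[c:9]([S:7][C:1](C)=[O:4])cc1`. As drawn, from left to right, this step is a 1,3 shift of an aryl group from oxygen to sulfur in O-aryl thiono compounds. On the left, the ring carbon C9 carries O4, and O4 is joined to C1, which also bears a methyl group and a double bond to S7. On the right, C9 carries S7, and C1 bears the methyl group and a double bond to O4. The ring position para to C9 holds an amide nitrogen with a methyl and an acetyl group, and this group takes no part in the bond changes as drawn. C9-S7 forms and C9-O4 breaks. O4-C1 rises to a double bond, and C1-S7 drops to a single bond.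

Three questions lead from these structures. How long are the two bonds at C9 at the saddle point? Where does that point lie between reactant and product? Which of the two heteroatoms takes up electrons on the way there?

The optimised reactant has C9-O4 measuring 1.39 Å at the reactant end of the path. The saddle point shows lengths of 2.28 Å for C9-S7 and 1.86 Å for C9-O4 at the transition state. The product end of the path has C9-S7 measuring 1.78 Å at the product end of the path. The charges are IAO charges and the bond orders are of Wiberg's kind, in the IAO basis, at B3LYP-D3(BJ)/def2-SVP. Across the saddle point, the calculation finds a bond order of 0.54 for C9-S7 at the transition state and a bond order of 0.44 for C9-O4. On average the two forming and breaking bonds stand at 54% of their change in bond order, and the saddle point is central. Along the path the bonds change in one stage. For oxygen, the path runs from -0.28 e on O4 at the reactant end of the path to -0.35 e on O4 at the transition state. For sulfur, it runs from -0.14 e on S7 at the reactant end of the path to -0.03 e on S7 at the transition state.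

Next comes the cost of reaching this structure. What follows is electronic energy at PBE0-D3(BJ)/def2-TZVP on geometries from B3LYP-D3(BJ)/def2-SVP in the gas phase, with each barrier counted from the minimum at the reactant end of the path, wherever nothing else is named. The calculation gives a barrier of 40.4 kcal/mol in electronic energy above the minimum at the reactant end of the path at PBE0-D3(BJ)/def2-TZVP//B3LYP-D3(BJ)/def2-SVP in the gas phase. Does a continuum medium move the barrier? The barrier, counted from the reactant at its lowest located minimum, moves by 0.1 kcal/mol on the way from the gas phase into the SMD (solvation model based on density) continuum model of acetonitrile, at B3LYP-D3(BJ)/def2-SVP, in electronic energy: the two values count as about the same. Where does the step end? The two minima are separated by a reaction energy of -13.3 kcal/mol in electronic energy between the minima at the two ends of the path at PBE0-D3(BJ)/def2-TZVP//B3LYP-D3(BJ)/def2-SVP in the gas phase.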